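`CO[C:4]1=[CH:6][CH:8]=[CH:9]C1.FC(F)(F)[CH:7]=[O:5]`

Two bonds have to form: C9-C7 and C4-O5. Around them the rest shifts: C7-O5 drops to a single bond, C6-C4 and C9-C8 drop to single bonds, and C8-C6 rises to a double bond. Written out for the trifluoromethyl member: `CO[C:4]1=[CH:6][CH:8]=[CH:9]C1.FC(F)(F)[CH:7]=[O:5]>>CO[C@:4]12C[C@H:9]([CH:8]=[CH:6]1)[C@@H:7](C(F)(F)F)[O:5]2`. The ring methylene links C4 and C9 on both sides of the arrow, so the product is bicyclic.

The ring partner is the same in both members, `CO[C:4]1=[CH:6][CH:8]=[CH:9]C1`, with the methoxy group on C4. What changes is the aldehyde: `[O:5]=[CH:7]C(F)(F)F` against `C[CH:7]=[O:5]`. Trifluoromethyl in one member, methyl in the other, and nothing else differs. The varied group sits directly on C7, an atom that gains a bond, and C7 is also the neighbour of O5. In both members the reacting atoms form a ring of six atoms at the transition state, exo.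

Open questions for later me: what does swapping the group do to the barrier? Does it touch the bond at C7 alone, or the bond at O5 as well? Does the step end in the same place?

Barrier comes up now. Energies are given in electronic energy at ωB97M-V/def2-TZVP//B3LYP-D3(BJ)/def2-SVP in the gas phase, unless something else is named, and a barrier is counted from the separated molecules. Going from the methyl member to the trifluoromethyl member lowers the barrier in electronic energy above the separated molecules at ωB97M-V/def2-TZVP//B3LYP-D3(BJ)/def2-SVP in the gas phase by 11.7 kcal/mol, from 16.6 kcal/mol to 4.9 kcal/mol.

Now the two transition states, bond by bond. The bond orders are of Wiberg's kind, in the IAO basis, at B3LYP-D3(BJ)/def2-SVP. The group sits on C7. The bond to ask about next is C9-C7. How far has it come in each member? The share of its change in bond order that C9-C7 has made at the transition state of the methyl member, 56%, is larger than that at the transition state of the trifluoromethyl member, 48%. Then the bond that closes at the neighbouring oxygen, C4-O5. The share of its change in bond order that C4-O5 has made at the transition state of the trifluoromethyl member, 18%, is smaller than that at the transition state of the methyl member, 27%. Which bond is further along within each member? At the transition state of the methyl member, C9-C7 is further along than C4-O5, and at the transition state of the trifluoromethyl member, C4-O5 is less advanced than C9-C7.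

Setting the pair of bonds side by side across the members: the mean share of their change in bond order that the two forming bonds have made at the transition state of the methyl member, 41%, is larger than that at the transition state of the trifluoromethyl member, 33%. How evenly do the two bonds change? The synchronicity at the transition state of the methyl member, 0.64, is larger than that at the transition state of the trifluoromethyl member, 0.55. Where does each saddle point stand on its path? The transition state of the methyl member is central, and the transition state of the trifluoromethyl member is early.

Where does each step end? The reaction energy in electronic energy between the separate, relaxed molecules of the two sides at ωB97M-V/def2-TZVP//B3LYP-D3(BJ)/def2-SVP in the gas phase for the methyl member, -13.2 kcal/mol, is higher than that for the trifluoromethyl member, -23.4 kcal/mol.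

One last look at the barriers, for comparison with the numbers above. The barrier in electronic energy above the separated molecules at B3LYP-D3(BJ)/def2-SVP in the gas phase for the methyl member, 13.4 kcal/mol, is higher than that for the trifluoromethyl member, -0.3 kcal/mol.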